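Note to self, groups around the reacting atoms come first: `c1ccc([C@@H:7]2[C:4](C3CC3)=[CH:9][CH2:1][N:5]=[N:2]2)cc1>>c1ccc(/[CH:7]=[C:4](/C2CC2)[CH:9]=[CH2:1])cc1.[N:2]#[N:5]`. On the left, C7 carries the phenyl group and one hydrogen, and it is bonded to N2 and to C4. C4 carries the cyclopropyl group and is drawn double to C9. C9 has one hydrogen and connects to C1, a methylene carbon bonded to N5. So C7, C4, C9, C1, N5 and N2 make a six-membered ring, with the phenyl group on one carbon next to nitrogen and plain hydrogens on the other.

Reading the two sides against each other, C7-N2 breaks and C1-N5 breaks. C4-C9 drops to a single bond, while C7-C4 and C9-C1 each rise to a double bond. N5-N2 leaves as the triple bond of dinitrogen. The step drawn here, read from left to right, is a retro-Diels-Alder loss of dinitrogen from a 3,6-dihydropyridazine to a diene.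

The saddle point and the minima on both sides were optimised at B3LYP-D3(BJ)/def2-SVP in the gas phase, and every other level here is a single point on those structures. How high is the barrier at each level? How far does each one sit from the geometry's own level?

What follows is electronic energy at B3LYP-D3(BJ)/def2-SVP in the gas phase wherever nothing else is named, with each barrier counted from the reactant at its lowest located minimum. On that footing the step has a barrier in electronic energy above the reactant at its lowest located minimum at B3LYP-D3(BJ)/def2-SVP in the gas phase that comes to 10.7 kcal/mol. Next on my list, with the basis set kept, comes a barrier in electronic energy above the reactant at its lowest located minimum at B3LYP/def2-SVP//B3LYP-D3(BJ)/def2-SVP in the gas phase that comes to 10.5 kcal/mol. A change of basis set gives the step a barrier in electronic energy above the reactant at its lowest located minimum at B3LYP-D3(BJ)/def2-TZVP//B3LYP-D3(BJ)/def2-SVP in the gas phase that comes to 9.1 kcal/mol. The last level on these structures gives it a barrier in electronic energy above the reactant at its lowest located minimum at ωB97M-V/def2-TZVP//B3LYP-D3(BJ)/def2-SVP in the gas phase that comes to 15.2 kcal/mol.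

Now the two sides as separate molecules, the diene and dinitrogen against the ring. The geometry's own level gives a -31.1 kcal/mol reaction energy in electronic energy between the separate, relaxed molecules of the two sides at B3LYP-D3(BJ)/def2-SVP in the gas phase. Next in line stands a -37.2 kcal/mol reaction energy in electronic energy between the separate, relaxed molecules of the two sides at B3LYP/def2-SVP//B3LYP-D3(BJ)/def2-SVP in the gas phase. Then comes a -37.6 kcal/mol reaction energy in electronic energy between the separate, relaxed molecules of the two sides at B3LYP-D3(BJ)/def2-TZVP//B3LYP-D3(BJ)/def2-SVP in the gas phase. The last entry for the step is a -35.7 kcal/mol reaction energy in electronic energy between the separate, relaxed molecules of the two sides at ωB97M-V/def2-TZVP//B3LYP-D3(BJ)/def2-SVP in the gas phase.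

Now the barrier shifts against the geometry's own level, in the same order of levels. For the first of them, going from B3LYP-D3(BJ)/def2-SVP to B3LYP/def2-SVP//B3LYP-D3(BJ)/def2-SVP, in electronic energy in the gas phase, moves the barrier, counted from the reactant at its lowest located minimum, by 0.3 kcal/mol, which counts as about the same. For the next, going from B3LYP-D3(BJ)/def2-SVP to B3LYP-D3(BJ)/def2-TZVP//B3LYP-D3(BJ)/def2-SVP, in electronic energy in the gas phase, lowers the barrier, counted from the reactant at its lowest located minimum, by 1.6 kcal/mol. And for the last, going from B3LYP-D3(BJ)/def2-SVP to ωB97M-V/def2-TZVP//B3LYP-D3(BJ)/def2-SVP, in electronic energy in the gas phase, raises the barrier, counted from the reactant at its lowest located minimum, by 4.5 kcal/mol.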